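The bonds to name in `O=[S@@:3]1[CH2:9][CH:6]=[CH:7][C@H:8](c2ccncc2)[O:5]1>>O=[S:3]=[O:5].c1cc(/[CH:8]=[CH:7]/[CH:6]=[CH2:9])ccn1` are C9-S3 and C8-O5, and both have to break. The step drawn here, read from left to right, is a retro-hetero-Diels-Alder loss of sulfur dioxide from a sultine to a diene. The starting molecule, `O=[S@@:3]1[CH2:9][CH:6]=[CH:7][C@H:8](c2ccncc2)[O:5]1`, is a ring of six atoms: S3, C9, C6, C7, C8 and O5 in that sequence, with O5 closing back on S3. S3 is the ring sulfur; it holds O5, C9 and a doubly bonded oxygen outside the ring, and it is drawn as a stereocentre. C9 is a methylene carbon standing on C6. C6-C7 is the carbon-carbon double bond of the ring. C8 is a stereocentre as well: it carries one hydrogen and a pyridine ring, attached through the carbon opposite that ring's nitrogen. The ring opens into two molecules. One is sulfur dioxide, `O=[S:3]=[O:5]`: O5-S3 rises to a double bond, and S3 now bears two doubly bonded oxygens. The other is the diene `[CH2:9]=[CH:6]/[CH:7]=[CH:8]/c1ccncc1`: C9-C6 and C7-C8 each rise to a double bond, C6-C7 drops to a single bond, and C7-C8 is drawn trans. At the saddle point the reacting atoms form a ring of six atoms, and its shape is endo. In this class one molecule passes through the saddle point; level, geometries and harmonic frequencies: B3LYP-D3(BJ)/def2-SVP; an ideal gas, 298.15 K, 1 atm; barriers count from the reactant at its lowest located minimum. A free energy of activation holds more than the electronic barrier: the changes in zero-point energy and thermal enthalpy, and the entropy change times minus the temperature. In electronic energy the barrier is 17.2 kcal/mol, in free energy 15.1 kcal/mol: this step's correction comes to -2.1 kcal/mol. By itself the entropy term is -0.6 kcal/mol: on one molecule's way to the saddle point, translation and nearly all rotation stay as they were. 324 steps counted for the class: a median correction of -1.9 kcal/mol, four in five between -2.3 kcal/mol and -1.2 kcal/mol; this step's correction lies inside that range. Taking 1.9 kcal/mol off the electronic barrier of each of these steps gave the one in free energy to within 0.7 kcal/mol in at least four cases in five: the margin to keep. What the median correction gives here, 15.3 kcal/mol, misses the computed 15.1 kcal/mol by 0.2 kcal/mol: inside the margin.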